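Notes on this one, for later: `CC(C)(C)Oc1cccc[c:1]1-[c:9]1[n:5][o:4][c:6](=O)[o:7]1>>CC(C)(C)Oc1cccc[c:1]1[N:5]=[C:9]=[O:7].O=[C:6]=[O:4]`.

First thought on seeing it: the forecaster reasoned that N5-O4 would be the weakest link in the molecule.

The step drawn here, read from left to right, is a loss of carbon dioxide from a dioxazolone to an isocyanate (the Lossen type).

Reading the drawing comes next. The left side is one molecule, a benzene ring with a tert-butoxy group on one carbon and a five-membered heterocycle on the neighbouring carbon. That neighbouring carbon is C1, and the heterocycle hangs from it through C9. The heterocycle runs C9, N5, O4, C6, O7 and back to C9, and C6 also carries a carbonyl oxygen outside the ring. On the right stand two molecules, the isocyanate `CC(C)(C)Oc1cccc[c:1]1[N:5]=[C:9]=[O:7]` and carbon dioxide `O=[C:6]=[O:4]`. One bond forms and three break: C1-N5 forms, while C1-C9, N5-O4 and C6-O7 break. The nitrogen therefore ends up between C1 and C9, and C9 keeps O7 as its terminal oxygen. C6 leaves with O4 and its carbonyl oxygen. The tert-butoxy group and the rest of the benzene ring are the same on both sides.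

How high should the barrier be, and what should the transition state look like? The forecaster reasoned that this decomposition would need heating but would go cleanly at moderately elevated temperature. From that alone the forecaster inferred a value for the free energy barrier. N5-O4 was thought to be the most stretched coordinate at the transition state. The aryl shift should lag yet already be under way, with C1 bridging C9 and N5. The forecaster argued that bond breaking would dominate. It reasoned that C1-C9 would be stretched only in part and that the new carbon-nitrogen bond would still be forming. The forecaster concluded that the transition state would lie in the middle of the path. It guessed one length for C1-C9 and one for N5-O4 at that point.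

Now the calculation, energy before geometry. What follows is free energy (low modes after Grimme, 1 atm) at ωB97M-V/def2-TZVP on geometries from B3LYP-D3(BJ)/def2-SVP in the gas phase wherever nothing else is named, with each barrier counted from the reactant at its lowest located minimum. For the overall change the calculation has a -55.7 kcal/mol reaction energy in free energy (low modes after Grimme, 1 atm) between the separate, relaxed molecules of the two sides at ωB97M-V/def2-TZVP//B3LYP-D3(BJ)/def2-SVP in the gas phase. For the step itself it gives a barrier in free energy (low modes after Grimme, 1 atm) above the reactant at its lowest located minimum at ωB97M-V/def2-TZVP//B3LYP-D3(BJ)/def2-SVP in the gas phase that comes to 38.1 kcal/mol. The blind forecast of 31.0 kcal/mol for the barrier in free energy (low modes after Grimme, 1 atm) above the reactant at its lowest located minimum at ωB97M-V/def2-TZVP//B3LYP-D3(BJ)/def2-SVP in the gas phase was 7.1 kcal/mol too low.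

Geometry now. The bond joining the benzene ring to the heterocycle goes from a C1-C9 distance of 1.46 Å at the reactant end of the path to a C1-C9 distance of 1.52 Å at the transition state. The forecast of 1.85 Å for C1-C9 was 0.33 Å too long. The nitrogen-oxygen bond of the heterocycle goes from an N5-O4 distance of 1.41 Å at the reactant end of the path to an N5-O4 distance of 1.95 Å at the transition state. The forecast of 1.95 Å for N5-O4 was exactly right, which counts as a hit. The carbon-oxygen bond that opens in the heterocycle goes from a C6-O7 distance of 1.38 Å at the reactant end of the path to a C6-O7 distance of 2.05 Å at the transition state. The guess that N5-O4 would be the most stretched coordinate did not hold, as C6-O7 is stretched further. The new carbon-nitrogen bond goes from a C1-N5 distance of 2.13 Å to a C1-N5 distance of 1.39 Å at the product end of the path.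

On to the electronic side. Bond orders are Wiberg bond orders in the IAO basis and charges are IAO charges, at B3LYP-D3(BJ)/def2-SVP. The saddle point has C1-N5 with a bond order of 0.19 at the transition state and C1-C9 with a bond order of 0.86. The two ring bonds that open stand at N5-O4 with a bond order of 0.34 and C6-O7 with a bond order of 0.24. The other two carbon-oxygen bonds of the heterocycle show C9-O7 with a bond order of 1.45 and O4-C6 with a bond order of 1.66.

Charges next, each atom beside itself. The calculation sets O7 with a charge of -0.29 e at the reactant end of the path beside O7 with a charge of -0.47 e at the transition state. For the other ring oxygen it sets O4 with a charge of -0.21 e at the reactant end of the path beside O4 with a charge of -0.32 e at the transition state. The ring nitrogen gets the same treatment, N5 with a charge of -0.15 e at the reactant end of the path beside N5 with a charge of -0.15 e at the transition state.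

Last question: how far has each bond come? The path has a single stage. C1-N5 stands at 17% of its change in bond order at the transition state, and C1-C9 stands at 19% of its change in bond order. At the transition state, C1-C9 and C1-N5 are about equally far along. N5-O4 stands at 66% of its change in bond order at the transition state, and C6-O7 stands at 75% of its change in bond order. The four forming and breaking bonds have made 44% of their change in bond order on average. The calculation adds a synchronicity of 0.60 at the transition state. The blind forecast that the transition state would be central holds: the saddle point is central.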